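`[c:8]12[O:7]S(CCc1c([n:3][n:4]2-[c:5]1[c:9]([F:2])ccc[cH:6]1)CCl)(=O)=O`

The part that moves is the single bond N4-C5, which joins a pyrazole to a fluorinated benzene ring in `[c:8]12[O:7]S(CCc1c([n:3][n:4]2-[c:5]1[c:9]([F:2])ccc[cH:6]1)CCl)(=O)=O`. No bond forms or breaks along the path, and the benzene ring simply turns about N4-C5 against the rest of the molecule. The step is the passage of two linked aromatic rings through a common plane. The pyrazole shares one edge with a second ring, which runs from C8 through O7 to a sulfonyl group and then through two methylene groups back to the pyrazole. On the far side of the pyrazole, the carbon bonded to N3 carries a chloromethyl group. Behind the energies and geometries stands OrbMol v2, a neural network potential. The atoms that matter are the ones flanking the turning bond. Next to the axis, C9 bears a fluorine, C6 bears a hydrogen, C8 belongs to a fused ring and N3 is bare. O7 is bonded to C8, and H6 and F2 are the outward-pointing atoms on the benzene ring.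

The drawing leaves several questions open. How far do the two rings stand from a common plane before and after the turn? Which atoms meet as the rings pass through that plane, and how near do they come? Do the turning bond and the angles at N4 give way during the passage? How much energy does the passage cost, and do the two ends lie level?

Going through the plane brings C8 past C6 and N3 past C9. A second flat form, C8 beside C9, was left out. The twist of one ring against the other goes from about 60° before the turn to 1° in the transition state and to about 55° after the turn. At the saddle point the dihedral angle C8-N4-C5-C9 comes to -179°. On the edge where C8 faces C6, the closest contact at the transition state is O7···H6 at 2.12 Å. Where N3 passes C9, N3···F2 closes to 2.59 Å at the saddle. N4-C5 stays at 1.42 Å throughout. Before the turn the angle N3-N4-C5 is 122°, at the transition state 121°, after the turn 122°.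

The energies complete the account of this path. Barriers start from the starting form, in gas-phase electronic energy. The passage through the plane takes a climb of 5.2 kcal/mol to the saddle point. The barrier comes from one initial conformer. End minus start comes to 0.7 kcal/mol, and the two count as level. The potential imitates ωB97M-V/def2-TZVPD.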